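Start with the starting material as drawn, `C=COCC(=C)c1ccccc1F`, which with its reacting atoms labelled is `Fc1ccccc1[C:6]([CH2:7][O:4][CH:2]=[CH2:5])=[CH2:3]`. The ether oxygen O4 has a vinyl group on one side: C2 is the carbon bonded to oxygen and carries one hydrogen, and C5 is the methylene end of that vinyl group. On its other side, O4 is bonded to the methylene carbon C7, and C7 is bonded to C6. C6 has no hydrogen. It holds C7, a benzene ring, and the methylene end C3 through a double bond. The benzene ring bears a fluorine on the carbon next to the point of attachment, which puts this fluorophenyl group directly on C6, the middle carbon of the chain C7, C6, C3. The other reacting carbons, C2, C3, C5 and C7, carry hydrogens as their only substituents.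

The whole change reads `Fc1ccccc1[C:6]([CH2:7][O:4][CH:2]=[CH2:5])=[CH2:3]>>Fc1ccccc1[C:6](=[CH2:7])[CH2:3][CH2:5][CH:2]=[O:4]`. In this step C5-C3 forms and O4-C7 breaks. The double bonds shift in the same step: C2-O4 rises to a double bond, C7-C6 rises to a double bond, C5-C2 drops to a single bond, and C6-C3 drops to a single bond. The atoms C2, O4, C7, C6, C3 and C5 make up a ring of six atoms at the transition state, in the shape of a boat.

The product is `C=C(CCC=O)c1ccccc1F`, labelled `Fc1ccccc1[C:6](=[CH2:7])[CH2:3][CH2:5][CH:2]=[O:4]`. It is an aldehyde, with C2 as the aldehyde carbon and O4 as its oxygen. C5 and C3 are now two methylene groups in a chain that runs from C2 to C6. C6 still carries the fluorophenyl group, and C7 is now the methylene end of its double bond. The fluorine stays on the same ring carbon.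

A card of this reaction's class is counted over 54 reactions that we have computed ourselves, each with a path that joins its two ends; each is, as drawn, a Claisen-type [3,3]-sigmatropic rearrangement of an allyl vinyl or allyl aryl ether, sulfide or amine; all of them are computed here along the path that passes through a boat-shaped saddle point, and start from a 5-substituted allyl vinyl ether. At ωB97M-V/def2-TZVP//B3LYP-D3(BJ)/def2-SVP in the gas phase, all energies are electronic; a barrier counts from the minimum at the reactant end of the path. The card's median barrier is 35.9 kcal/mol, and eight of ten of its barriers lie between 33.5 kcal/mol and 37.6 kcal/mol. With each member left out in turn, the median of the others misses its barrier by 1.3 kcal/mol on the mean and comes within two kcal/mol for 83% of them. This reaction's own estimate, made without it, is 35.9 kcal/mol. Computed for this reaction itself, the barrier is 34.0 kcal/mol. Against the card's middle eight tenths this barrier lies inside the span. The estimate missed by 1.9 kcal/mol, too high; that is larger than the card's mean error of 1.3 kcal/mol. At the saddle point, C5-C3 measures 2.31 Å to 2.43 Å in eight of ten of the card's reactions, 2.38 Å by the card's estimate and 2.38 Å in the calculation; O4-C7 measures 1.87 Å to 1.97 Å in eight of ten of the card's reactions, 1.94 Å by the card's estimate and 1.94 Å in the calculation. By how far its bonds have changed, this is a central transition state.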